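What does the barrier of this step come to in two kinds of calculation, and what do I allow for on a next step of its class?

Let us read the groups off the drawing: `FC(F)(F)[C:3]([CH:1]=[C:7]=[O:6])=[O:10].CC[CH:2]=[O:4]>>CC[C@H:2]1[O:10][C:3](C(F)(F)F)=[CH:1][C:7](=[O:6])[O:4]1`. As drawn, from left to right, this step is a [4+2] cycloaddition of an alpha-oxoketene with a carbonyl compound to a 1,3-dioxin-4-one.

Take the left-hand molecule, `[O:6]=[C:7]=[CH:1][C:3](=[O:10])C(F)(F)F`. C3 carries the trifluoromethyl group and is double-bonded to O10. Its other neighbour is C1, a carbon with one hydrogen. C1 is double-bonded to C7, and C7 is double-bonded to O6: these three atoms are the ketene unit. The ketone carbonyl therefore stands directly beside the ketene, with C1 linking C3 to C7. The other molecule, `CC[CH:2]=[O:4]`, is propanal: C2 carries one hydrogen and an ethyl group, and it is double-bonded to O4.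

Which bonds change? Two bonds form, and each joins the two molecules: O10-C2 closes on the aldehyde carbon, and C7-O4 closes on the central carbon of the ketene. Within the ketene molecule, C3-C1 rises to a double bond, O10-C3 drops to a single bond, and C1-C7 drops to a single bond. In propanal, C2-O4 drops to a single bond. No bond breaks, and nothing on the list of changes touches the trifluoromethyl group or the ethyl group.

The product, `CC[C@@H:2]1[O:4][C:7](=[O:6])[CH:1]=[C:3](C(F)(F)F)[O:10]1`, holds one new six-membered ring, running C2, O10, C3, C1, C7, O4. C2 is now a stereocentre between two ring oxygens and bears the ethyl group and its hydrogen. C3 bears the trifluoromethyl group, and C7 bears O6 as a carbonyl oxygen outside the ring.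

Barriers from the complex of the two partners, in electronic energy, in the gas phase, on geometries optimised at B3LYP-D3(BJ)/def2-SVP. Counted from the separated molecules this step's barrier at B3LYP/def2-SVP is 1.5 kcal/mol: the two first bind to a complex 2.6 kcal/mol below them, and it is from that complex that the climb to the saddle point starts; so the barriers here count from it. The depth of the complex is no sharp number here: in a double-zeta basis close partners borrow each other's basis functions, and that lowers both the complex and the transition state by a few kcal/mol against the separated molecules. This step's barrier is 4.1 kcal/mol at B3LYP/def2-SVP and 3.8 kcal/mol at B3LYP-D3(BJ)/def2-SVP: it moves by -0.3 kcal/mol. In its class, 248 steps computed alike, the same change comes to -0.7 kcal/mol in the median and to between -1.7 kcal/mol and +1.4 kcal/mol in eight of ten: this step lies inside that span. In eight of ten or more of these steps the class's median, added to the barrier at B3LYP/def2-SVP, gave the barrier at B3LYP-D3(BJ)/def2-SVP to within 2.1 kcal/mol: on a next step of the class computed alike allow for that much. On this step itself 4.1 kcal/mol with the median added gives 3.4 kcal/mol, 0.4 kcal/mol from the 3.8 kcal/mol at B3LYP-D3(BJ)/def2-SVP: within that allowance; with nothing added the two barriers lie 0.3 kcal/mol apart; this step is itself among the 248 steps counted.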